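`COc1cccc([C:6]2=[CH:3][C:1](=O)[C@@H:7]2C)c1>>COc1cccc(/[C:6]([CH:3]=[C:1]=O)=[CH:7]\C)c1`

`C[C@@H:7]1[C:1](=O)[CH:3]=[C:6]1c1cccnc1>>C/[CH:7]=[C:6](\c1cccnc1)[CH:3]=[C:1]=O`

One class holds both reactions shown: taken from left to right as drawn, either one is an electrocyclic ring opening of a cyclobutenone to a vinylketene.

One group separates the two reactions: the ring on C6, a 3-methoxyphenyl group in the 3-methoxyphenyl member and a 3-pyridyl group in the 3-pyridyl member. On the left-hand side of each reaction stands a four-membered carbon ring that carries a ketone carbonyl, one ring double bond and a methyl group. Within that ring, the carbonyl carbon C1 is bonded to C3 and C7, C3 is double-bonded to C6, and C6 is bonded to C7, which bears the methyl group. On the right-hand side an open chain stands in place of the ring, and C1 is a ketene carbon, double-bonded to its oxygen and to C3. In both members C1-C7 breaks, C3-C6 drops to a single bond, and C1-C3 and C6-C7 each rise to a double bond. The changed group sits directly on C6, an atom whose bonds change, on both sides of each reaction. The ring nitrogen of the 3-pyridyl group lies further off, two ring bonds from the carbon attached to C6, and the methoxy group stands on a ring carbon two ring bonds from that attachment carbon.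

Either member's reaction energy is a difference between the reactant and the product, each at its lowest located minimum: right-hand side less left-hand side; the structures of reactants and products were optimised once, in the gas phase, and both media use them; neither the kind of energy nor the level changes: each number is an electronic reaction energy at B3LYP-D3(BJ)/def2-SVP; which member has the lower, that is the more negative, reaction energy is said only for differences above 1.0 kcal/mol. In the gas phase the 3-methoxyphenyl member shows a reaction energy of 1.3 kcal/mol, the 3-pyridyl member one of 0.2 kcal/mol; the 3-pyridyl member's reaction energy is the lower of the two, by 1.1 kcal/mol. The 3-methoxyphenyl member has a reaction energy of 2.6 kcal/mol in a conductor-like polarizable continuum model of toluene, the 3-pyridyl member one of 1.5 kcal/mol: a difference of 1.1 kcal/mol, and the 3-pyridyl member lies lower. The difference, the 3-pyridyl member's reaction energy less the 3-methoxyphenyl member's, is itself a reaction energy: that of a formal exchange, the 3-pyridyl member's reaction run forwards and the 3-methoxyphenyl member's run backwards. Between the gas phase and the conductor-like model of toluene the shifts in reaction energy are +1.3 kcal/mol for the 3-methoxyphenyl member, +1.3 kcal/mol for the 3-pyridyl member; the difference is -1.1 kcal/mol both times: unchanged to the tenth. For 275 pairs from 256 reactions of the class, the median sizes are 1.0 kcal/mol for the shift of a reaction energy and 0.3 kcal/mol for the change of a difference; in eight pairs out of ten the change stays at 0.5 kcal/mol or less; for the 198 pairs that can be ranked in the gas phase, the ranking in the conductor-like model of toluene is the same in 188, reversed in none and too close to call in 10; this pair is part of that count. If the pair is a new one of this class, take the difference in the conductor-like model of toluene to be its value in the gas phase: within 0.5 kcal/mol of that value eight times out of ten; the ranking is kept in 188 of 198 ranked pairs; for a single reaction energy the median shift is 1.0 kcal/mol, two times the difference's 0.3 kcal/mol or more; the accuracy of the continuum model is not what these counts test. In this pair the difference is the same to the tenth at both settings, within the rule's 0.5 kcal/mol; in the gas phase as in the conductor-like model of toluene, the lower reaction energy belongs to the 3-pyridyl member.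

How often such an estimate holds was counted on some computed cases of the class; for further cases it may hold less often.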